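The bonds to make and break sit in `CC(=O)[N:4]=[S@@:3](c1cccc(C#N)c1)[CH2:2][CH:8]=[CH2:1]>>CC(=O)[N:4]([CH2:1][CH:8]=[CH2:2])[S:3]c1cccc(C#N)c1`: C1-N4 forms and C2-S3 breaks. The step drawn here, read from left to right, is a [2,3] rearrangement of an allyl sulfilimine to an N-allyl sulfenamide.

Reading the drawing: S3 carries the aryl ring with its cyano group on both sides, and N4 carries the acetyl group on both sides. The nitrogen-sulfur bond stays in place, drawn double on the left and single on the right. The three-carbon chain C2, C8, C1 starts out on sulfur through C2 and ends up on nitrogen through C1. Along that chain, C8-C2 rises to a double bond and C1-C8 drops to a single bond.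

The saddle point and the minima on both sides were optimised at B3LYP-D3(BJ)/def2-SVP. Every other level in these notes is a single point on those same geometries. Open questions for me: how high is the saddle point above the reactant, how far does that number differ from level to level, and how far does the reaction energy differ?

Energies are given in electronic energy at B3LYP-D3(BJ)/def2-SVP in the gas phase, unless something else is named, and a barrier is counted from the reactant at its lowest located minimum. The optimised saddle point carries a barrier in electronic energy above the reactant at its lowest located minimum at B3LYP-D3(BJ)/def2-SVP in the gas phase that comes to 11.4 kcal/mol.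

Now the single points, one at a time. The calculation has a barrier in electronic energy above the reactant at its lowest located minimum at PBE0-D3(BJ)/def2-SVP//B3LYP-D3(BJ)/def2-SVP in the gas phase that comes to 14.6 kcal/mol. The next entry is a barrier in electronic energy above the reactant at its lowest located minimum at M06-2X/6-31G(d)//B3LYP-D3(BJ)/def2-SVP in the gas phase that comes to 17.2 kcal/mol. The last two levels share a functional and differ in basis set. One of them yields a barrier in electronic energy above the reactant at its lowest located minimum at ωB97X-D/6-311+G(d,p)//B3LYP-D3(BJ)/def2-SVP in the gas phase that comes to 18.6 kcal/mol. The other yields a barrier in electronic energy above the reactant at its lowest located minimum at ωB97X-D/def2-TZVP//B3LYP-D3(BJ)/def2-SVP in the gas phase that comes to 21.4 kcal/mol.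

Now the reaction energies, in the same order of levels, starting from the level of the geometry. For the drawn step there is a reaction energy of -30.4 kcal/mol in electronic energy between the separate, relaxed molecules of the two sides at B3LYP-D3(BJ)/def2-SVP in the gas phase. The first single point brings a reaction energy of -30.6 kcal/mol in electronic energy between the separate, relaxed molecules of the two sides at PBE0-D3(BJ)/def2-SVP//B3LYP-D3(BJ)/def2-SVP in the gas phase. The second brings a reaction energy of -30.3 kcal/mol in electronic energy between the separate, relaxed molecules of the two sides at M06-2X/6-31G(d)//B3LYP-D3(BJ)/def2-SVP in the gas phase. The pair with the shared functional brings a reaction energy of -28.7 kcal/mol in electronic energy between the separate, relaxed molecules of the two sides at ωB97X-D/6-311+G(d,p)//B3LYP-D3(BJ)/def2-SVP in the gas phase, and then a reaction energy of -24.7 kcal/mol in electronic energy between the separate, relaxed molecules of the two sides at ωB97X-D/def2-TZVP//B3LYP-D3(BJ)/def2-SVP in the gas phase.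

Back to the saddle point, this time as shifts, level by level and in the same order. Set against B3LYP-D3(BJ)/def2-SVP, PBE0-D3(BJ)/def2-SVP//B3LYP-D3(BJ)/def2-SVP raises the barrier, counted from the reactant at its lowest located minimum, by 3.2 kcal/mol, both in electronic energy in the gas phase. Next in line, set against B3LYP-D3(BJ)/def2-SVP, M06-2X/6-31G(d)//B3LYP-D3(BJ)/def2-SVP raises the barrier, counted from the reactant at its lowest located minimum, by 5.8 kcal/mol, both in electronic energy in the gas phase. For the pair with the shared functional, set against B3LYP-D3(BJ)/def2-SVP, ωB97X-D/6-311+G(d,p)//B3LYP-D3(BJ)/def2-SVP raises the barrier, counted from the reactant at its lowest located minimum, by 7.2 kcal/mol, both in electronic energy in the gas phase. Its partner completes the list: set against B3LYP-D3(BJ)/def2-SVP, ωB97X-D/def2-TZVP//B3LYP-D3(BJ)/def2-SVP raises the barrier, counted from the reactant at its lowest located minimum, by 10.0 kcal/mol, both in electronic energy in the gas phase.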